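Which bonds have to be made and broken in `[BH3-:3][NH3+:8].COC/[N:4]=[CH:5]/c1ccccc1>>[BH2:3][NH2:8].COC[NH:4][CH2:5]c1ccccc1`? The step drawn here, read from left to right, is a transfer of two hydrogens from an amine borane to an imine. Read the labels and you can answer the question yourself. Two bonds form, H8-N4 and H3-C5. Two bonds break, H8-N8 and B3-H3. So H8 passes from one nitrogen to another, and H3 passes from boron to carbon. Six named atoms take part: H8, H3, B3, N4, C5 and N8.

Where does each hydrogen start? Look at the amine borane `[BH3-:3][NH3+:8]`. B3 and N8 are joined by one bond, and each of them carries three hydrogens. H8 is one of the three on N8, and H3 is one of the three on B3. As drawn, B3 bears a formal negative charge and N8 a formal positive one, so H8 starts on the positive atom and H3 on the negative atom.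

Where do the two hydrogens go? They go to the imine `COC/[N:4]=[CH:5]/c1ccccc1`, whose N4 and C5 are joined by a double bond. What stands on these two atoms? N4 bears a methoxymethyl group through its methylene carbon, and that carbon carries the oxygen with its methyl group. C5 bears a phenyl ring, attached directly, and one hydrogen of its own. Neither N4 nor C5 carries a formal charge.

And what do you have at the end? The former H8 now sits on N4, the former H3 sits on C5, and C5-N4 drops to a single bond. That gives the amine `COC[NH:4][CH2:5]c1ccccc1`. Its N4 carries the former H8, the methoxymethyl group and C5. Its C5 carries the phenyl ring, the former H3 and the hydrogen it had from the start, which makes it a methylene carbon. The other product is `[BH2:3][NH2:8]`: B3 and N8 are still joined, each with two hydrogens left, and the formal charges of the reactant are gone. Where on its path does the saddle point of this step lie?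

A bond's progress is the share made of its change in Wiberg bond order from end to end of the path; the energies, electronic, in the gas phase, at B3LYP-D3(BJ)/def2-SVP, count from the complex of the two partners. 18.7 kcal/mol up to the saddle point, -19.8 kcal/mol from end to end of the path. At the saddle point H8-N4 measures 1.30 Å (bond order 0.43), H3-C5 measures 1.56 Å (bond order 0.31), H8-N8 measures 1.28 Å (bond order 0.47) and B3-H3 measures 1.35 Å (bond order 0.60). 42%: so far, on the mean, the four forming and breaking bonds have come at the saddle point; over 36 steps of the class, computed alike, the median is 38%, and the middle eight tenths run from 36% to 41%: this step lies at the upper edge of that span. Of these steps the half with a reaction energy of -19.1 kcal/mol or under has its saddle points at a median of 38%, the other half at 38%: in this class the two halves do not part clearly; this step is of the more downhill half. Three classes, computed alike and ordered by their median reaction energies, each with that median and, behind it, the median of how far the bonds have come at its saddle points: a 1,3-dipolar cycloaddition of a nitrile ylide to an alkyne, 46 steps: -91.5 kcal/mol, 16%; this step's class, 36 steps: -19.1 kcal/mol, 38%; a loss of carbon monoxide from a pyrrole-2,3-dione to an imidoylketene, 49 steps: +39.7 kcal/mol, 75%. At the more reliable ωB97M-V/def2-TZVP the median reaction energy for the loss of carbon monoxide from a pyrrole-2,3-dione to an imidoylketene would be about +31 kcal/mol in place of +39.7 kcal/mol.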